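Student: How high is the barrier when `NOC(=O)CON=O` splits into `O=C1CO1` and `NON=O`, and what does the transition state look like?

Tutor: Let us start where a forecaster started who saw only the drawn structures. The forecaster pictured a single square exchange among four atoms, with nothing ever set free. It reasoned that the nitroso group would be handed from one oxygen to the other while the ester oxygen swings onto the carbonyl carbon. The forecaster thought that overlap in so small a ring should be poor, and that the carbonyl carbon would have to bend its substituents while still partly keeping its old oxygen. The forecaster judged the three-membered ring of the product to be costly to make, and it expected this cost to raise the barrier. Against that, the forecaster assumed that the bond between the nitrite oxygen and the nitrogen would be cheap to cleave. It reasoned that the exchange might carry some charge separation, and that this should keep the barrier under that of a purely covalent exchange. The forecaster concluded that the saddle point would lie on the product side, with the new ring bond already shortened and the nitrite bond much stretched.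

Now the same reaction with its labels: `N[O:3][C:1](=O)C[O:5][N:4]=O>>O=[C:1]1C[O:5]1.N[O:3][N:4]=O`. In the drawing, O3-N4 forms and C1-O5 forms, while O5-N4 breaks and C1-O3 breaks. The reacting atoms C1, O3, N4 and O5 make up a ring of four atoms at the transition state.

Take the ring-closing bond to begin with. The optimised saddle point has C1-O5 at 1.65 Å at the transition state, on its way to C1-O5 at 1.32 Å at the product end of the path. On this distance, the blind forecast of 1.85 Å for C1-O5 at the transition state came out 0.20 Å too long.

The nitrite bond comes next. It starts with O5-N4 at 1.43 Å at the reactant end of the path, and the saddle point shows O5-N4 at 2.09 Å at the transition state. The forecast of 1.78 Å for O5-N4 came out 0.31 Å too short.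

The other two bonds complete the square: the saddle point has O3-N4 at 1.93 Å and C1-O3 at 1.85 Å. The structure carries a single imaginary frequency of 484i cm-1, and of the stretching of the four forming and breaking bonds in the imaginary mode, C1-O5 makes up 57%.

How far has each bond come? One word on terms: by bond order is meant the Wiberg bond order in the IAO basis, by charge the IAO charge, at B3LYP-D3(BJ)/def2-SVP. For the two breaking bonds, O5-N4 has covered 73% of the way to its product bond order at the transition state, and C1-O3 has covered 66% of the way to its product bond order. For the two forming bonds, C1-O5 has covered 50% of the way to its product bond order, and O3-N4 has covered 40% of the way to its product bond order. Over the whole square, the four forming and breaking bonds have made 57% of their change in bond order on average. Regarding where the saddle point lies along the path, the blind forecast that the transition state would be late does not hold: this is a central transition state.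

That leaves your question about the height. A convention is needed here: energies are given in electronic energy at ωB97M-V/def2-TZVP//B3LYP-D3(BJ)/def2-SVP in the gas phase, unless something else is named, and a barrier is counted from the minimum at the reactant end of the path. The products' side is reached with a 33.5 kcal/mol reaction energy in electronic energy between the minima at the two ends of the path at ωB97M-V/def2-TZVP//B3LYP-D3(BJ)/def2-SVP in the gas phase. The climb itself comes out in the calculation as a barrier of 67.9 kcal/mol in electronic energy above the minimum at the reactant end of the path at ωB97M-V/def2-TZVP//B3LYP-D3(BJ)/def2-SVP in the gas phase. For the height, then, the blind forecast of 44.0 kcal/mol for the barrier in electronic energy above the minimum at the reactant end of the path at ωB97M-V/def2-TZVP//B3LYP-D3(BJ)/def2-SVP in the gas phase came out 23.9 kcal/mol too low.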